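`C[Si](C)(C)C[C:8](=O)[O:5]/[CH:4]=[CH:3]\[CH:9]=[N:2]\C>>C[Si](C)(C)C[C:8](=O)[N:2](C)/[CH:9]=[CH:3]\[CH:4]=[O:5]`

`C/[N:2]=[CH:9]/[CH:3]=[CH:4]\[O:5][C:8](=O)c1ccc(C#N)cc1>>C[N:2](/[CH:9]=[CH:3]\[CH:4]=[O:5])[C:8](=O)c1ccc(C#N)cc1`

One class holds both reactions shown: taken from left to right as drawn, either one is a 1,5-shift of an acyl group from oxygen to nitrogen.

The single change between the two structures lies in the group on C8: a (trimethylsilyl)methyl group in the (trimethylsilyl)methyl member, a 4-cyanophenyl group in the 4-cyanophenyl member. On the left-hand side of each reaction stands an open chain. At one end is an imine nitrogen, N2, carrying a methyl group and doubly bonded to C9; C9 is joined to C3, C3 is doubly bonded to C4, and C4 carries O5, the single-bonded oxygen of an ester whose carbonyl carbon is C8. On the right-hand side stands an amide: N2 carries C8 beside its methyl group and C9, and the chain C9, C3, C4 ends in an aldehyde with O5 as its oxygen. In both members the right-hand side has the new bond N2-C8, and O5-C8 is lost. Along the chain, N2-C9 drops to a single bond, C9-C3 rises to a double bond, C3-C4 drops to a single bond, and C4-O5 rises to a double bond. The changed group stands directly on C8, an atom whose bonds change, and it is bonded there on both sides. In the (trimethylsilyl)methyl member a methylene carbon joins C8 to the silicon atom. In the 4-cyanophenyl member a carbon of the six-membered ring is bonded to C8, and the cyano group stands on the ring atom opposite it.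

The same structures, those optimised in the gas phase, are used in both media; reaction energies are ranked with their signs, the more negative being the lower, and not ranked at 1.0 kcal/mol or less apart; one definition serves both members: right-hand side less left-hand side, taken between the reactant and the product, each at its lowest located minimum; the four reaction energies are electronic energies, computed at B3LYP-D3(BJ)/def2-SVP. For the reaction energy in the gas phase the calculation returns -6.1 kcal/mol for the (trimethylsilyl)methyl member and -5.6 kcal/mol for the 4-cyanophenyl member; the two differ by 0.5 kcal/mol: too close to call. In a conductor-like polarizable continuum model of acetonitrile the reaction energy of the (trimethylsilyl)methyl member is -9.7 kcal/mol and that of the 4-cyanophenyl member -8.3 kcal/mol: the (trimethylsilyl)methyl member is lower in reaction energy by 1.4 kcal/mol. The 4-cyanophenyl member's reaction energy less the (trimethylsilyl)methyl member's equals the energy of an exchange on paper, in which the 4-cyanophenyl member's reaction runs forwards and the (trimethylsilyl)methyl member's backwards. From the gas phase to the conductor-like model of acetonitrile, -3.6 kcal/mol is the shift of the (trimethylsilyl)methyl member's reaction energy and -2.7 kcal/mol that of the 4-cyanophenyl member's; the difference reads +0.5 kcal/mol in the gas phase and +1.4 kcal/mol in the conductor-like model of acetonitrile and so changes by 0.9 kcal/mol. Within the class (168 counted pairs from 147 reactions), by size, reaction energies shift by 2.0 kcal/mol in the median and differences change by 1.1 kcal/mol; eight in ten differences change by no more than 2.2 kcal/mol; ranking is possible in the gas phase for 107 pairs: in the conductor-like model of acetonitrile the ranking comes out the same in 82, opposite in 2, too close to call in 23; this pair is one of the pairs counted for the class. If a further pair from the class is to be judged, carry the difference in the gas phase over unchanged; eight times out of ten the difference in the conductor-like model of acetonitrile lies within 2.2 kcal/mol of that; the ranking is kept in 82 of 107 ranked pairs; for a single reaction energy the median shift is 2.0 kcal/mol: above a difference's 1.1 kcal/mol, yet under twice that; the 2.2 kcal/mol reflects how the differences scatter, not how accurate the continuum model is. In this pair the difference changes by 0.9 kcal/mol, within the rule's 2.2 kcal/mol; in the gas phase no lower member can be named, while in the conductor-like model of acetonitrile the (trimethylsilyl)methyl member lies lower.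

How often such an estimate holds was counted on some computed cases of the class; for further cases it may hold less often.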